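The forecaster looked at `Fc1c(F)c(F)c([N:3]=[N+:8]=[N-:4])c(F)c1F.N#C[C:9](C#N)=[CH2:7]>>N#C[C:9]1(C#N)[N:4]=[N:8][N:3](c2c(F)c(F)c(F)c(F)c2F)[CH2:7]1` and reasoned that the two cyano groups on C9 would make the methylene carbon C7 strongly electrophilic. The step drawn here, read from left to right, is a 1,3-dipolar cycloaddition of an azide to an alkene. Partner A is `[N-:4]=[N+:8]=[N:3]c1c(F)c(F)c(F)c(F)c1F`, which bears N3, N4 and N8, and partner B is `[CH2:7]=[C:9](C#N)C#N`, which bears C7 and C9.

Reading the drawing: N3 carries the pentafluorophenyl ring, N8 is the middle nitrogen and N4 is the terminal one. C7 is the methylene end of the alkene, and C9 bears both cyano groups. N3-C7 forms, N4-C9 forms, and C7-C9 and N3-N8 each drop to a single bond. The product is a five-membered ring holding three nitrogens and two carbons.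

Back to the forecaster's line of thought. It reasoned that N3 should carry the largest coefficient of the azide's highest filled orbital. The forecaster thought the pentafluorophenyl group would withdraw density from the azide and weaken this interaction somewhat. It judged that the low-lying empty orbital of the alkene would keep the gap small and the barrier with it. The forecaster argued that N3-C7 should profit from the strongest orbital interaction and be considerably more advanced. N4-C9 was expected to trail well behind, since it forms at the doubly substituted carbon and at the less polarized end of the azide. The forecaster concluded that one bond fairly developed and the other only beginning would give a central transition state.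

Now the calculation, and the convention for everything below: unless something else is named, an energy here is an electronic energy at ωB97M-V/def2-TZVP on geometries from B3LYP-D3(BJ)/def2-SVP in the gas phase and a barrier is counted from the complex of the two partners. Start with the frontier orbitals. Partner A has the HOMO of partner A at -7.0 eV at B3LYP-D3(BJ)/def2-SVP and the LUMO of partner A at -1.8 eV at B3LYP-D3(BJ)/def2-SVP. Partner B has the HOMO of partner B at -8.6 eV at B3LYP-D3(BJ)/def2-SVP and the LUMO of partner B at -3.0 eV at B3LYP-D3(BJ)/def2-SVP. Pairing them across the two partners, the gap from the HOMO of partner B to the LUMO of partner A at B3LYP-D3(BJ)/def2-SVP, 6.9 eV, is larger than the gap from the HOMO of partner A to the LUMO of partner B at B3LYP-D3(BJ)/def2-SVP, 4.0 eV.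

Next, the height of the step. The calculation gives a 21.9 kcal/mol barrier at ωB97M-V/def2-TZVP//B3LYP-D3(BJ)/def2-SVP in the gas phase, in electronic energy, above the complex of the two partners. The blind forecast of 12.0 kcal/mol for the barrier in electronic energy above the complex of the two partners at ωB97M-V/def2-TZVP//B3LYP-D3(BJ)/def2-SVP in the gas phase proved 9.9 kcal/mol too low. For the step as a whole, the computed path has a -12.7 kcal/mol reaction energy at ωB97M-V/def2-TZVP//B3LYP-D3(BJ)/def2-SVP in the gas phase, in electronic energy, between the minima at the two ends of the path. Worth writing down as well: the path has a single stage.

On to the geometry of the saddle point. The optimised structure has an N3-C7 distance of 1.93 Å at the transition state. The forecast of 2.02 Å for N3-C7 proved 0.09 Å too long, which counts as a hit. The second new bond in that structure comes with an N4-C9 distance of 2.35 Å. The forecast of 2.45 Å for N4-C9 proved 0.10 Å too long, which counts as a hit. For reference, the closed ring has an N3-C7 distance of 1.47 Å at the product end of the path and an N4-C9 distance of 1.54 Å.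

Then the electrons, where one definition is needed: charges are IAO charges and bond orders are Wiberg bond orders in the IAO basis, at B3LYP-D3(BJ)/def2-SVP. Between the two partners, partner A has given up 0.11 e of charge at the transition state, and partner B has taken up 0.11 e of charge at the transition state. On the azide side, the path opens with N3 with a charge of -0.26 e at the reactant end of the path and reaches N3 with a charge of -0.13 e at the transition state. On the alkene side, it opens with C9 with a charge of -0.06 e at the reactant end of the path and reaches C9 with a charge of -0.12 e at the transition state.

Last topic for these notes: how far the bonds have come. The saddle point has N3-C7 with a bond order of 0.46 and N4-C9 with a bond order of 0.25. The old framework at this point shows C7-C9 with a bond order of 1.38 next to N4-N8 with a bond order of 2.21. In terms of progress, N3-C7 has covered 48% of the way to its product bond order, and N4-C9 has covered 28% of the way to its product bond order. The computed summary is this pair: on average the two forming bonds stand at 38% of their change in bond order, with a synchronicity of 0.74 at the transition state. The blind forecast that the transition state would be central does not hold: the saddle point is early.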